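Start with the reaction as drawn: `C1CC([NH2+:8][BH3-:7])C1.C[C:5](C(F)(F)F)=[O:3]>>C1CC([NH:8][BH2:7])C1.C[C@H:5](C(F)(F)F)[OH:3]`. Boron B7 and nitrogen N8 are bonded to each other. B7 carries H7 and N8 carries H8. The ketone `C[C:5](=[O:3])C(F)(F)F` offers C5 and O3, with a methyl group and a trifluoromethyl group on C5. H7 has to move from boron to C5, and H8 has to move from nitrogen to O3. Two bonds form, H8-O3 and H7-C5, and two break, H8-N8 and B7-H7.

The one change sits on N8 itself, an atom that gives up its bond to H8. In the reaction above, N8 carries a cyclobutyl group. The other member is `[BH3-:7][NH2+:8]CC(=O)OC`, where N8 carries a (methoxycarbonyl)methyl group, with the ester carbonyl one carbon away from nitrogen. Everything else stays as drawn.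

The forecaster reasoned that the cyclobutyl group would push electron density toward nitrogen and on to boron. That should make H7 more hydride-like. The forecaster expected the ester arm to drain density from nitrogen and boron, leaving H7 less hydridic. It reasoned that the ester would also make H8 more acidic, but that the hydride transfer would carry most of the electronic demand. The forecaster concluded that the cyclobutyl member would have the lower barrier and guessed a size for the gap.

Energies are given in electronic energy at ωB97M-V/def2-TZVP//B3LYP-D3(BJ)/def2-SVP in the gas phase, unless something else is named, and a barrier is counted from the separated molecules. The blind forecast that the cyclobutyl member would have the lower barrier holds: the barrier in electronic energy above the separated molecules at ωB97M-V/def2-TZVP//B3LYP-D3(BJ)/def2-SVP in the gas phase for the (methoxycarbonyl)methyl member, 2.3 kcal/mol, is higher than that for the cyclobutyl member, 0.4 kcal/mol. On the size of the gap, the blind forecast of 1.5 kcal/mol for the gap by which the cyclobutyl member would lie below the other, both barriers taken in electronic energy above the separated molecules at ωB97M-V/def2-TZVP//B3LYP-D3(BJ)/def2-SVP in the gas phase, came out 0.4 kcal/mol too small, which counts as a hit. Set side by side, the barrier in electronic energy above the separated molecules at ωB97M-V/def2-TZVP//B3LYP-D3(BJ)/def2-SVP in the gas phase of the (methoxycarbonyl)methyl member lies 1.9 kcal/mol above that of the cyclobutyl member.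

Now to the transition states themselves. The bond orders are of Wiberg's kind, in the IAO basis and the charges are IAO charges, at B3LYP-D3(BJ)/def2-SVP. Start at N8, the atom with the changed group. At the transition state of the cyclobutyl member, H8-O3 and H8-N8 are about equally far along. At the transition state of the cyclobutyl member, H8-N8 is less advanced than H7-C5, and B7-H7 is further along than H8-N8 at the transition state of the cyclobutyl member. At the transition state of the (methoxycarbonyl)methyl member, H8-N8 is less advanced than H7-C5, and at the transition state of the (methoxycarbonyl)methyl member, B7-H7 is further along than H8-N8.

Then on to O3, the atom taking up H8. At the transition state of the cyclobutyl member, H7-C5 is further along than H8-O3, and at the transition state of the cyclobutyl member, H8-O3 is less advanced than B7-H7. At the transition state of the (methoxycarbonyl)methyl member, H8-O3 is less advanced than B7-H7.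

Next, the distances and charges at the reacting atoms. The two members are about the same in the H8-O3 distance, the H7-C5 distance, the H8-N8 distance, the B7-H7 distance, the charge on H8, the charge on N8, the charge on B7, the charge on H7, the charge on C5 and the charge on O3, all at the transition state. As for the position along the path, the transition state is early in both members.

The step ends at the borane product and the alcohol `C[C@@H](O)C(F)(F)F`. The reaction energy in electronic energy between the separate, relaxed molecules of the two sides at ωB97M-V/def2-TZVP//B3LYP-D3(BJ)/def2-SVP in the gas phase for the cyclobutyl member, -27.2 kcal/mol, and that for the (methoxycarbonyl)methyl member, -26.5 kcal/mol, are about the same.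

Last, the barriers from the geometry calculation: the barrier in electronic energy above the separated molecules at B3LYP-D3(BJ)/def2-SVP in the gas phase for the cyclobutyl member, -6.7 kcal/mol, is lower than that for the (methoxycarbonyl)methyl member, -4.6 kcal/mol.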